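`[Au+:2]<-1(<-[C:5](c2c(cc(C(c3[nH]c(c4ccccc4c3O)=O)=O)cc2)[NH2:1])#[C:4]1C)<-[P:3](C(C)C)(C(C)C)C(C)C`

The organic partner is an aniline whose ring carries the alkyne C5-C4 next to the amino nitrogen N1, and this alkyne is bound to Au2 through both carbons, with a methyl group on C4 and a ketone joining the aniline ring to a hydroxyisoquinolone. The step is drawn here: `[Au+:2]<-1(<-[C:5](c2c(cc(C(c3[nH]c(c4ccccc4c3O)=O)=O)cc2)[NH2:1])#[C:4]1C)<-[P:3](C(C)C)(C(C)C)C(C)C>>[Au:2]([C:5]1=[C:4]([NH2+:1]c2cc(C(=O)c3[nH]c(=O)c4ccccc4c3O)ccc21)C)<-[P:3](C(C)C)(C(C)C)C(C)C`. Arrows mark ligand atoms that lend electrons to the metal, and arrows from neighbouring carbons stand for one side-on hold. In the starting complex Au2 bears triisopropylphosphine. A neural network potential named OrbMol v2 supplied energies and coordinates. The whole is a cation with one charge, taken without a counterion. What happens here is the closure of a five-membered ring by a neighbouring heteroatom on a gold-bound alkyne. By the drawing, C4-N1 forms while Au2-C4 breaks.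

The forecaster had the drawing, the kind of step, the method and a note on the starting form, and no number. The forecaster took the metal to hold C5 firmly and C4 a little more loosely, with the donating phosphine opposite the alkyne leaving it only moderately activated while also supporting a linear vinyl-gold product. As N1 attacked C4, Au2 had to slip onto C5, judged the easy direction since C5 carried the aryl ring, and the methyl on C4 was thought to hinder slightly while helping that carbon bear positive charge. The main cost was taken to be geometric: the amine lay in the ring plane, and the endo closure forced the alkyne to bend until N1 reached the far carbon. The forecaster rated the aniline nitrogen a modest nucleophile, its lone pair partly shared with the ring and further weakened by the meta ketone, and it expected a moderate barrier. On the energy balance, the forecaster set the new carbon-nitrogen and gold-vinyl sigma bonds against a bare ammonium centre without ring conjugation, some ring strain and no stabilising surroundings for the localised charge, and it expected only moderate exothermicity. The saddle point was pictured as early to central, with the forming bond to N1 still long and the bond between Au2 and C4 well stretched.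

At the saddle point C4-N1 is 2.32 Å, in the second minimum 1.52 Å. On C4-N1 at the saddle point the forecaster said 1.98 Å, which is 0.34 Å too short. Au2-C4 passes from 2.31 Å through 2.73 Å at the saddle point to 3.07 Å. On Au2-C4 at the saddle point the forecaster offered 2.70 Å, which is 0.03 Å too short. Au2-C5 goes from 2.31 Å in the first minimum to 2.11 Å at the saddle point and to 2.07 Å in the second minimum. C5-C4 moves from 1.22 Å in the first minimum to 1.26 Å in the transition state and to 1.33 Å in the second minimum. In the first minimum the angle Au2-C5-C4 is 75°, at the transition state 106°, in the second minimum 127°. OrbMol v2 aims to copy ωB97M-V/def2-TZVPD, and a small network taught at that level on similar steps corrected the electronic energies. At the transition state the angle P3-Au2-C5 is 176°, in the second minimum 179°. Numbers mean gas-phase electronic energy, measured from the first minimum. The closure has a barrier that comes to 18.1 kcal/mol. One initial conformer underlies the barrier. For the barrier the forecast came to 13.0 kcal/mol, 5.1 kcal/mol too low. The end lies 1.9 kcal/mol below the start. The guess of -8.0 kcal/mol for the end minus the start proved 6.1 kcal/mol too low. Zero-point energy is left out of the electronic energies. The earlier and later steps of the cycle were not calculated.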